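`O=[C:8]([N:3]=[N+:9]=[N-:6])[C:1]1(c2ccccc2F)CC1`

Start with what sits on the reacting atoms. C8 is a carbonyl carbon with two other neighbours: N3, the near end of the azide chain N3, N9, N6, and C1. C1 is a quaternary carbon in a three-membered ring, and it also carries a phenyl ring whose fluorine stands on the ring carbon next to the point of attachment. The step as drawn:

`O=[C:8]([N:3]=[N+:9]=[N-:6])[C:1]1(c2ccccc2F)CC1>>[N:6]#[N:9].O=[C:8]=[N:3][C:1]1(c2ccccc2F)CC1`

The step drawn here, read from left to right, is a Curtius rearrangement.

Reading across the arrow, C1-C8 breaks and C1-N3 forms, so the three-membered ring ends up on nitrogen. N3-N9 breaks too, and N9 and N6 leave as their own molecule. C8-N3 rises to a double bond. N9-N6 is drawn as a triple bond on the right.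

The saddle point and the minima on both sides were optimised at B3LYP-D3(BJ)/def2-SVP. Every other level here is a single point on those geometries. Open for me: how high is this saddle point at each level, how far apart do the numbers sit, and what does the reaction energy come to?

Energies are given in electronic energy at B3LYP-D3(BJ)/def2-SVP in the gas phase, unless something else is named, and a barrier is counted from the reactant at its lowest located minimum.

Shifts first. The first single point keeps the basis set and changes the functional. In electronic energy in the gas phase, the change from B3LYP-D3(BJ)/def2-SVP to PBE0-D3(BJ)/def2-SVP//B3LYP-D3(BJ)/def2-SVP raises the barrier, counted from the reactant at its lowest located minimum, by 5.1 kcal/mol. The second single point changes both the functional and the basis set. In electronic energy in the gas phase, the change from B3LYP-D3(BJ)/def2-SVP to ωB97M-V/def2-TZVP//B3LYP-D3(BJ)/def2-SVP lowers the barrier, counted from the reactant at its lowest located minimum, by 7.5 kcal/mol.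

Now the barriers themselves, in the same order. The barrier in electronic energy above the reactant at its lowest located minimum in the gas phase, always with the saddle point and the minima on both sides as optimised at B3LYP-D3(BJ)/def2-SVP, comes to 39.3 kcal/mol at B3LYP-D3(BJ)/def2-SVP, 44.4 kcal/mol at PBE0-D3(BJ)/def2-SVP and 31.7 kcal/mol at ωB97M-V/def2-TZVP.

Last, the two ends of the step, with the nitrogen molecule and the other product taken apart from each other. The geometry's own level comes first, and the calculation has a -40.4 kcal/mol reaction energy in electronic energy between the separate, relaxed molecules of the two sides at B3LYP-D3(BJ)/def2-SVP in the gas phase. Next in the notes stands a -36.0 kcal/mol reaction energy in electronic energy between the separate, relaxed molecules of the two sides at PBE0-D3(BJ)/def2-SVP//B3LYP-D3(BJ)/def2-SVP in the gas phase. The final entry for this step is a -49.5 kcal/mol reaction energy in electronic energy between the separate, relaxed molecules of the two sides at ωB97M-V/def2-TZVP//B3LYP-D3(BJ)/def2-SVP in the gas phase.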